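Read as drawn, the reaction `O=C[C:8]([CH:4]=[CH2:1])=[CH2:9].c1cc(C[CH:5]=[O:7])ccn1>>O=C[C:8]1=[CH:4][CH2:1][O:7][C@@H:5](Cc2ccncc2)[CH2:9]1` joins the diene `[CH2:1]=[CH:4][C:8](=[CH2:9])C=O` to the aldehyde `[O:7]=[CH:5]Cc1ccncc1`, and the second member of the pair has the diene `[CH2:1]=[CH:4][C:8](=[CH2:9])Br` in its place. The aldehyde offers C5 and O7, and C5 bears a methylene group that carries a pyridine ring. The diene offers its two ends, C9 and C1. C9-C5 and C1-O7 form, and a ring of six atoms closes in the product. In the same step C5-O7, C9-C8 and C4-C1 each drop to a single bond, and C8-C4 rises to a double bond. The one change between the members is the group on C8, formyl in one and bromo in the other. C8 is not one of the atoms joined by the two new bonds; it stands next to C9, which is.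

The forecaster reasoned that the aldehyde would be the side that takes up electron density, and that the barrier would depend on how easily the diene passes it to C5 through C9. It expected the formyl group to pull density out of the diene and to drain C9. It thought that bromine would withdraw only weakly and would leave C9 reasonably nucleophilic. The forecaster concluded that the bromo member would have the lower barrier and that the formyl member would lie above it by a stated gap.

The level is ωB97M-V/def2-TZVP//B3LYP-D3(BJ)/def2-SVP in the gas phase, the energies are given in electronic energy and a barrier is counted from the separated molecules, unless something else is named. On the direction of the substituent effect, the blind forecast that the bromo member would have the lower barrier does not hold: the barrier in electronic energy above the separated molecules at ωB97M-V/def2-TZVP//B3LYP-D3(BJ)/def2-SVP in the gas phase for the bromo member, 23.1 kcal/mol, is higher than that for the formyl member, 21.7 kcal/mol. The blind forecast of 3.0 kcal/mol for the gap by which the bromo member would lie below the other, both barriers taken in electronic energy above the separated molecules at ωB97M-V/def2-TZVP//B3LYP-D3(BJ)/def2-SVP in the gas phase, came out 4.4 kcal/mol too large. Read from one member to the other in the calculation, the barrier in electronic energy above the separated molecules at ωB97M-V/def2-TZVP//B3LYP-D3(BJ)/def2-SVP in the gas phase of the formyl member lies 1.4 kcal/mol below that of the bromo member.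

The transition state of each member comes next. By bond order is meant the Wiberg bond order in the IAO basis, at B3LYP-D3(BJ)/def2-SVP. The bond to ask about is C9-C5, at the atom next to the varied group; C1-O7 closes the ring at the other end of the diene. The two members are about the same in the mean share of their change in bond order that the two forming bonds have made, the share of its change in bond order that C9-C5 has made and the share of its change in bond order that C1-O7 has made, all at the transition state. Along the path, the transition state is central in both members. On how evenly the two new bonds change, the synchronicity at the transition state of the formyl member, 0.82, is smaller than that at the transition state of the bromo member, 0.88. As for where the step ends, the reaction energy in electronic energy between the separate, relaxed molecules of the two sides at ωB97M-V/def2-TZVP//B3LYP-D3(BJ)/def2-SVP in the gas phase for the bromo member, -30.4 kcal/mol, is higher than that for the formyl member, -31.8 kcal/mol. A second pair of barriers closes the comparison: the barrier in electronic energy above the separated molecules at B3LYP-D3(BJ)/def2-SVP in the gas phase for the formyl member, 14.8 kcal/mol, is lower than that for the bromo member, 16.9 kcal/mol.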